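Student: How close can somebody come to the transition state of this oxygen transfer from the drawings alone?

Start with what the forecaster could see, and what not. It had the two reactants, the two products, the bonds that change, and the name of the method. It had no energy, no distance and no bond order. To fix the names: partner A is `[CH2:10]=[C:7](C)SC`, which bears C7 and C10, and partner B is `C[C:4](=[O:6])[O:8][OH:9]`, which bears H9, C4, O6, O8 and O9. In the drawings, C7 carries a methyl group and a methylthio group, and C10 is the methylene end of the double bond. In the other molecule O9 is the outer oxygen of the peroxide unit and bears H9, while O6 is the carbonyl oxygen. The products are a three-membered ring of two carbons and one oxygen, and a carboxylic acid. C10-O9 and C7-O9 are the new bonds to carbon, O9-O8 breaks, and H9 leaves O9 and ends on O6.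

Now the reasoning. The forecaster pictured O9 passing to both carbons in one motion. It reasoned that the sulfur and methyl groups on C7 would make the double bond rich in electrons and polarized. The forecaster thought that C10 would hold the greater part of the occupied pi orbital. It reasoned that positive charge arising on the way would rest on C7, where sulfur and methyl should steady it. O9 was therefore expected to come closer to C10, and the contact to C7 was expected to stay the longer of the two. On the height of the climb, the forecaster argued that so nucleophilic a double bond should react more easily than an unactivated one. It thought that some cost would remain from a twist caused by sulfur and from reorganization within the peroxy acid. On the position of the saddle point, the forecaster reasoned that exchanging a weak peroxide bond for two strong bonds to carbon should release much energy. It concluded that the saddle point should therefore come early, with the new bonds still long.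

Then the calculation, beginning with geometry. The optimised saddle point has a C10-O9 distance of 2.00 Å at the transition state. The forecast of 1.97 Å for C10-O9 was 0.03 Å too short, which counts as a hit. The second contact of the oxygen comes out as a C7-O9 distance of 2.46 Å. For this distance, the forecast of 2.35 Å for C7-O9 was 0.11 Å too short, which counts as a hit. In the peroxide unit the same structure has an O9-O8 distance of 1.82 Å, set against an O9-O8 distance of 1.43 Å at the reactant end of the path. The proton is found with an O9-H9 distance of 0.99 Å at the transition state and an H9-O6 distance of 1.70 Å.

An energy needs its convention: the level is B3LYP-D3(BJ)/def2-SVP in the gas phase and the energies are given in electronic energy, unless something else is named; a barrier is counted from the complex of the two partners. Between the ends, the path has a reaction energy of -50.3 kcal/mol in electronic energy between the minima at the two ends of the path at B3LYP-D3(BJ)/def2-SVP in the gas phase. The climb to the saddle point is a 17.4 kcal/mol barrier in electronic energy above the complex of the two partners at B3LYP-D3(BJ)/def2-SVP in the gas phase. As to that height, the blind forecast of 11.0 kcal/mol for the barrier in electronic energy above the complex of the two partners at B3LYP-D3(BJ)/def2-SVP in the gas phase was 6.4 kcal/mol too low.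

What remains is how far the bonds have come, and for that one definition is needed: the bond orders are of Wiberg's kind, in the IAO basis and the charges are IAO charges. Among the bonds around O9, O9-O8 stands at 46% of its change in bond order at the transition state, and C10-O9 stands at 38% of its change in bond order. For the other carbon, C7-O9 stands at 13% of its change in bond order. Around the proton, H9-O6 stands at 8% of its change in bond order, and O9-H9 stands at 5% of its change in bond order. On average the several forming and breaking bonds stand at 22% of their change in bond order. Concerning where the saddle point lies on the path, the blind forecast that the transition state would be early holds: the saddle point is early.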